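The ethyl member is drawn as `CC/[N:8]=[CH:9]/[CH:5]=[C:1](/C)[O:2][SiH:7](C)C>>CC[N:8](/[CH:9]=[CH:5]\[C:1](C)=[O:2])[SiH:7](C)C`, the cyanomethyl member as `C/[C:1](=[CH:5]/[CH:9]=[N:8]/CC#N)[O:2][SiH:7](C)C>>C[C:1](/[CH:5]=[CH:9]\[N:8](CC#N)[SiH:7](C)C)=[O:2]`. Read from left to right, both reactions drawn here are of one class: each is a 1,5-shift of a silyl group from oxygen to nitrogen.

Both members share one chain of atoms, running N8, C9, C5, C1, O2, with a silyl group on O2: Si7 carries one hydrogen and two methyl groups. In each reactant, double bonds join N8 to C9 and C5 to C1, a single bond joins C9 to C5, and C1 also carries a methyl group. Each reactant is an imine and a silyl enol ether in one molecule. In both reactions the N8-Si7 bond forms and the O2-Si7 bond breaks. C9-C5 and C1-O2 each rise to a double bond; N8-C9 and C5-C1 each drop to a single bond. The one group that differs sits on N8, the atom that gains the bond to silicon: an ethyl group in the ethyl member, and in the cyanomethyl member a cyanomethyl group, whose methylene carbon is bonded to N8 and carries the cyano group. None of the bonds of this group forms or breaks. Each product is a methyl ketone at C1, with C5 linked by a double bond to C9; N8 then bears C9, Si7 and the member's own group.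

Both media use one set of geometries, optimised in the gas phase; a barrier means, for both members, the height above the reactant at its lowest located minimum; the kind of energy and the level stay the same throughout: electronic energy, at B3LYP-D3(BJ)/def2-SVP; at 1.0 kcal/mol or less a gap counts as too close to call. In the gas phase, the ethyl member has a barrier of 2.4 kcal/mol and the cyanomethyl member one of 3.6 kcal/mol, a gap of 1.2 kcal/mol with the ethyl member as the lower. For the ethyl member the barrier in a conductor-like polarizable continuum model of toluene is 1.6 kcal/mol, for the cyanomethyl member it is 3.2 kcal/mol; the ethyl member's is the lower by 1.6 kcal/mol. From the gas phase to the conductor-like model of toluene the ethyl member's barrier moves by -0.8 kcal/mol and the cyanomethyl member's by -0.4 kcal/mol; taken as the cyanomethyl member's barrier less the ethyl member's, the gap is +1.2 kcal/mol in the gas phase and +1.6 kcal/mol in the conductor-like model of toluene, a move of 0.4 kcal/mol. For the 64 pairs counted in this class, which 57 reactions make up, the median size of a barrier's move is 0.6 kcal/mol, that of a gap's move 0.8 kcal/mol; 1.3 kcal/mol or less is the move of eight gaps in ten; where the gap is called in the gas phase, in 38 pairs, the order holds in the conductor-like model of toluene in 32, turns in none and is too close to call in 6; the class's count takes in this pair too. Where a further pair of the class comes in, the gap in the gas phase stands for the gap in the conductor-like model of toluene, give or take 1.3 kcal/mol in eight cases of ten; a barrier's own median move, 0.6 kcal/mol, does not exceed a gap's 0.8 kcal/mol; these numbers leave aside how near the continuum model comes to the truth. The gap of this pair moves by 0.4 kcal/mol, which lies within the 1.3 kcal/mol that covers eight cases of ten; the order of the two holds, with the ethyl member the lower in the gas phase as in the conductor-like model of toluene.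

How often such an estimate holds was counted on some computed cases of the class; for further cases it may hold less often.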